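`C[C:10]1=[CH:9][CH2:6][S:7](=O)(=O)[CH2:3][CH:2]=[C:4]1Br`

We have two bonds to break, C6-S7 and C3-S7, and none to make. On the board stands `C[C:10]1=[CH:9][CH2:6][S:7](=O)(=O)[CH2:3][CH:2]=[C:4]1Br>>C/[C:10]([CH:9]=[CH2:6])=[C:4](\Br)[CH:2]=[CH2:3].O=[S:7]=O`. As drawn, from left to right, this step is a cheletropic loss of sulfur dioxide from a 2,7-dihydrothiepine 1,1-dioxide to a hexa-1,3,5-triene whose middle double bond is cis along the chain. In the triene that forms, the chain runs cis through the middle double bond, so the two other groups on that bond, one of them a methyl group, stand cis to each other; whether the bond is labelled E or Z depends only on the priority ranks of its groups.

Let us read the reactant slowly. The ring has seven members and holds two carbon-carbon double bonds. S7 carries two oxygen atoms and is bonded to two methylene groups, C3 and C6. Going round from C3 we meet C2, then C4 with its bromine, then C10 with its methyl group, then C9, and so reach C6, which is bonded to S7.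

On the product side S7 leaves with both its oxygen atoms as sulfur dioxide. The six carbons of the ring remain as one open chain, running C6, C9, C10, C4, C2, C3. The drawing also moves the double bonds along that chain. C6-C9 rises to a double bond, C10-C4 rises to a double bond and C2-C3 rises to a double bond. C9-C10 drops to a single bond, and C4-C2 drops to a single bond. The bromine stays on C4 and the methyl group on C10.

Those are the structures, and now we want the path. We fix our terms for it. The level is B3LYP-D3(BJ)/def2-SVP in the gas phase, the energies are given in electronic energy and a barrier is counted from the minimum at the reactant end of the path, unless something else is named. By bond order is meant the Wiberg bond order in the IAO basis, by charge the IAO charge. The path runs in one stage.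

Our eyes go to the two bonds at S7, C6-S7 and C3-S7. 3% of the way along the stretch of the path in which the bonds change, the electronic energy at B3LYP-D3(BJ)/def2-SVP in the gas phase lies 6.4 kcal/mol above the minimum at the reactant end of the path; C6-S7 measures 1.88 Å (bond order 0.69), C3-S7 measures 1.93 Å (0.66).

Where along this stretch does the transition state lie? 46% of the stretch of the path in which the bonds change lies before the transition state.

How high is that transition state? The calculation gives the climb as a barrier of 21.8 kcal/mol at B3LYP-D3(BJ)/def2-SVP in the gas phase, in electronic energy, above the minimum at the reactant end of the path. Beside it stands a barrier of 38.7 kcal/mol at ωB97M-V/def2-TZVP//B3LYP-D3(BJ)/def2-SVP in the gas phase, in electronic energy, above the minimum at the reactant end of the path.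

How far along in bond order do the two breaking bonds stand there? At the transition state the two breaking bonds stand, on average, at 66% of their change in bond order; under 40% counts as early and over 60% as late, so it is late; the per cent of the stretch measures something else, the place on the way.

Beyond the transition state we turn back to S7 and its bonds to C6 and C3. 98% of the way along the stretch of the path in which the bonds change, the electronic energy at B3LYP-D3(BJ)/def2-SVP in the gas phase lies 17.5 kcal/mol above the minimum at the reactant end of the path; C6-S7 measures 2.79 Å (bond order 0.07), C3-S7 measures 2.93 Å (0.04).

The point at 98% of that stretch is not the path's end: its energy stands 3.7 kcal/mol above the minimum at the product end of the path. In the calculation, the step as drawn carries a 13.8 kcal/mol reaction energy at B3LYP-D3(BJ)/def2-SVP in the gas phase, in electronic energy, between the minima at the two ends of the path. This step's reaction energy is better taken from ωB97M-V/def2-TZVP, which on the same geometries gives +23.3 kcal/mol.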